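The question is what barrier two kinds of calculation give on one set of geometries for the step `C/[C:3](N)=[N:6]/[CH:7](C)[N:4](C)C>>C[C:3](N)(/[N:6]=[CH:7]/C)[N:4](C)C`, where this step stands among its like, and what allowance a next step of its kind needs. As drawn, C3 carries a methyl group and an amino group, and C7 carries a methyl group, a hydrogen and a dimethylamino group whose nitrogen is N4. The bonds that change in this step: a carbon-nitrogen bond forms, a carbon-nitrogen bond breaks, a carbon-nitrogen single bond becomes a double bond and a carbon-nitrogen double bond becomes a single bond; the members of its class, steps that start from one molecule, drawn from a public data set and recomputed here, share this pattern. The class takes in which changing bonds share an atom and leaves out all else in a structure; in size the members go up to 10 non-hydrogen atoms. The reactant is one neutral molecule, an amidine in which C3 is the central carbon and N6 is the imino nitrogen. N6 bears no hydrogen and links C3 to C7, which places these two carbons one atom apart. C7 is bound to two nitrogens, N6 and N4, and N4 also bears two methyl groups. In this step the dimethylamino group passes from C7 to C3: the N4-C3 bond forms and the C7-N4 bond breaks. The C3-N6 bond drops to a single bond, and the C7-N6 bond rises to a double bond. At the saddle point C3, N6, C7 and N4 form a ring of four atoms. The product is new in two places: C3 now bears three nitrogens and a methyl group, and C7 is the carbon of an imine, bearing a hydrogen and a methyl group. Counted from the minimum at the reactant end of the path: electronic energies, gas phase, geometries from B3LYP-D3(BJ)/def2-SVP throughout. This step's barrier is 57.6 kcal/mol at M06-2X/def2-TZVP and 56.2 kcal/mol at ωB97M-V/def2-TZVP: it moves by -1.4 kcal/mol. Of its class 116 steps are computed alike: for them that move has a median of -1.6 kcal/mol, and eight of ten lie between -2.4 kcal/mol and -0.6 kcal/mol: this step lies inside that span. For a next step computed alike expect the barrier at ωB97M-V/def2-TZVP within 1.0 kcal/mol of its barrier at M06-2X/def2-TZVP plus the class's median: the sum lay that near in eight of ten or more of the steps counted. Two distances for this step: 1.4 kcal/mol between its barriers at M06-2X/def2-TZVP and at ωB97M-V/def2-TZVP as they stand, 0.2 kcal/mol once the median is added (56.0 kcal/mol): the latter is within the allowance. This step belongs to the 116 steps counted.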